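Read from its structures, the case is `Clc1ccc([N:5]=[N+:6]=[N-:4])cc1.CO[C:8]#[C:1]C>>CO[c:8]1[n:5](-c2ccc(Cl)cc2)[n:6][n:4][c:1]1C`. The azide `[N-:4]=[N+:6]=[N:5]c1ccc(Cl)cc1` carries a chlorophenyl ring on N5; N6 stands next to N5, and N4 is the terminal nitrogen, with no substituent. The alkyne `C[C:1]#[C:8]OC` has two different ends: C8 bears a methoxy group through its oxygen, and C1 bears a methyl group. In the product `CO[c:8]1[c:1](C)[n:4][n:6][n:5]1-c1ccc(Cl)cc1`, C8 is bonded to N5, so the methoxy group and the chlorophenyl ring stand on neighbouring ring atoms, while the methyl group on C1 stands next to the unsubstituted N4. Two bonds form, N5-C8 and N4-C1, and they close a five-membered ring of three nitrogens and two carbons. The step drawn here, read from left to right, is a 1,3-dipolar cycloaddition of an azide to an alkyne.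

The saddle point and the minima on both sides were optimised at B3LYP-D3(BJ)/def2-SVP. At the saddle point the reacting atoms form a ring of five atoms. Every other level in this discussion is a single point on those geometries. Three questions are open for this one saddle point. How high does it lie above the separated molecules? How much energy separates the two sides of the reaction? How far does the barrier differ from one level to the next?

What follows is electronic energy at B3LYP-D3(BJ)/def2-SVP in the gas phase, with each barrier counted from the separated molecules, wherever nothing else is named. The climb to the saddle point comes out in the calculation as a barrier of 13.6 kcal/mol at B3LYP-D3(BJ)/def2-SVP in the gas phase, in electronic energy, above the separated molecules. Across the whole step, from the two molecules to the ring product, the calculation arrives at a reaction energy of -74.5 kcal/mol at B3LYP-D3(BJ)/def2-SVP in the gas phase, in electronic energy, between the separate, relaxed molecules of the two sides.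

Two single-point levels remain. The one taken up next shares its basis set with the optimisation. Here the computed step has a barrier of 19.6 kcal/mol at B3LYP/def2-SVP//B3LYP-D3(BJ)/def2-SVP in the gas phase, in electronic energy, above the separated molecules. For the whole step, this single point yields a reaction energy of -67.2 kcal/mol at B3LYP/def2-SVP//B3LYP-D3(BJ)/def2-SVP in the gas phase, in electronic energy, between the separate, relaxed molecules of the two sides. With B3LYP-D3(BJ)/def2-SVP as the reference, B3LYP/def2-SVP//B3LYP-D3(BJ)/def2-SVP gives a barrier, counted from the separated molecules, that is 6.0 kcal/mol higher, in electronic energy in the gas phase.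

The remaining level differs from the optimisation level in functional and in basis set. The saddle point there carries a barrier of 22.5 kcal/mol at M06-2X/def2-TZVP//B3LYP-D3(BJ)/def2-SVP in the gas phase, in electronic energy, above the separated molecules. The whole step comes to a reaction energy of -71.1 kcal/mol at M06-2X/def2-TZVP//B3LYP-D3(BJ)/def2-SVP in the gas phase, in electronic energy, between the separate, relaxed molecules of the two sides. With B3LYP-D3(BJ)/def2-SVP as the reference, M06-2X/def2-TZVP//B3LYP-D3(BJ)/def2-SVP gives a barrier, counted from the separated molecules, that is 8.9 kcal/mol higher, in electronic energy in the gas phase.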